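Take the bonds in question on the reaction as drawn: `COC(C[S:5][O:9][CH2:2][C:3]#[CH:7])OC>>COC(C[S@:5]([CH:7]=[C:3]=[CH2:2])=[O:9])OC`. C7-S5 has to be made and C2-O9 has to be broken. The step drawn here, read from left to right, is a [2,3]-sigmatropic rearrangement of a propargylic sulfenate to an allenyl sulfoxide.

The starting material `[CH:7]#[C:3][CH2:2][O:9][S:5]CC(OC)OC` is an open chain with sulfur and oxygen side by side: S5 is bonded to O9, and O9 is bonded to the methylene carbon C2. C2 carries the alkyne: it is joined to C3, and C3 is triple-bonded to C7, the terminal carbon, which bears one hydrogen. On its other side S5 bears a methylene group, and that methylene is attached to a carbon holding two methoxy groups and one hydrogen, a dimethyl acetal. This acetal end is drawn the same on both sides of the arrow. No charge is drawn on any atom of either structure.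

The three carbons C2, C3 and C7 change their point of attachment: the chain lets go of O9 at C2 and takes up S5 at its other end, C7. At the saddle point the reacting atoms S5, O9, C2, C3 and C7 form a ring of five atoms. Three further bonds change order in the same step: C7-C3 goes from triple to double, C3-C2 rises to a double bond, and O9-S5 rises to a double bond.

In the product `[CH2:2]=[C:3]=[CH:7][S@:5](=[O:9])CC(OC)OC` the new feature is an allene attached to sulfur through C7, which keeps its hydrogen, with C2 as the terminal methylene end; S5 now bears O9 as a sulfoxide oxygen and is drawn as a stereocentre.

Both barriers are electronic energies in the gas phase, counted from the reactant at its lowest located minimum, on geometries from B3LYP-D3(BJ)/def2-SVP. The barrier of this step: 22.1 kcal/mol at B3LYP-D3(BJ)/def2-SVP; 17.3 kcal/mol at B3LYP-D3(BJ)/def2-TZVP; the move, -4.8 kcal/mol. Over 65 steps of the class, computed alike, that change has a median of -5.2 kcal/mol; its middle eight tenths run from -6.0 kcal/mol to -4.3 kcal/mol: this step lies inside that span. For a next step of this class computed alike: add the class's median to the barrier at B3LYP-D3(BJ)/def2-SVP and allow for 0.9 kcal/mol: in eight of ten or more of these steps the sum lay that near the barrier at B3LYP-D3(BJ)/def2-TZVP. On this step itself 22.1 kcal/mol with the median added gives 16.9 kcal/mol, 0.4 kcal/mol from the 17.3 kcal/mol at B3LYP-D3(BJ)/def2-TZVP: within that allowance; taken as it is, the barrier at B3LYP-D3(BJ)/def2-SVP misses that at B3LYP-D3(BJ)/def2-TZVP by 4.8 kcal/mol; this step is itself among the 65 steps counted.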